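When `[CH2:6]=[N+:1]([O-:5])C1CC1` meets `C[C:8]#[C:4]c1ccccc1Cl`, which way round does the new ring close, and how high is the barrier each way?

Let us start with what the two ways share. The first molecule has a chain of three atoms, C6, N1 and O5, with a cyclopropyl group on N1 and a methylene end at C6. The second has a triple bond between C8, which carries the methyl group, and C4, which carries the chlorophenyl ring. Either way, the two ends of the chain, C6 and O5, each bond to one carbon of the triple bond, and a five-membered ring closes. In both products, C6-N1 drops to a single bond and C8-C4 drops to a double bond.

The fork lies in which end meets which carbon. Path 1 is drawn as `C1CC1[N+:1](=[CH2:6])[O-:5].C[C:8]#[C:4]c1ccccc1Cl>>C[C:8]1=[C:4](c2ccccc2Cl)[O:5][N:1](C2CC2)[CH2:6]1`: C6-C8 forms, and O5-C4 forms. Path 2 is drawn as `C1CC1[N+:1](=[CH2:6])[O-:5].C[C:8]#[C:4]c1ccccc1Cl>>C[C:8]1=[C:4](c2ccccc2Cl)[CH2:6][N:1](C2CC2)[O:5]1`: C6-C4 forms, and O5-C8 forms. The atoms are the same on both paths, and only the pairing differs.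

Before we look at the bonds, a word on terms: bond orders are Wiberg bond orders in the IAO basis and charges are IAO charges, at B3LYP-D3(BJ)/def2-SVP. With that in hand, here is what is open. How far has each new bond come at its transition state? How high is each barrier? And where do the two transition states differ?

Take path 1. The reacting atoms form a ring of five atoms at its transition state. In the optimised structure, C6-C8 has made 39% of its change in bond order at the transition state of path 1, and O5-C4 has made 24% of its change in bond order. Which of the two new bonds has come further? Here C6-C8 is further along than O5-C4 at the transition state of path 1.

Now take path 2, which also has a ring of five reacting atoms at its transition state. Here C6-C4 has made 34% of its change in bond order at the transition state of path 2, and O5-C8 has made 32% of its change in bond order. Put side by side within this path, C6-C4 and O5-C8 are about equally far along at the transition state of path 2.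

Now for the heights, and first the convention behind them: energies are given in electronic energy at ωB97M-V/def2-TZVP//B3LYP-D3(BJ)/def2-SVP in the gas phase and a barrier is counted from the separated molecules, unless something else is named. Both paths count from the same two separated molecules. In the calculation, going from path 2 to path 1 raises the barrier in electronic energy above the separated molecules at ωB97M-V/def2-TZVP//B3LYP-D3(BJ)/def2-SVP in the gas phase by 2.2 kcal/mol, from 11.9 kcal/mol to 14.1 kcal/mol. For the verdict between the two, path 2 is favoured over path 1, of the paths computed.

What sets the two transition states apart? Start with where each one stands along its path: the transition state is early in both paths. Next come the charges, beginning with the two ends of the chain: the two paths are about the same in the charge on C6 and the charge on O5, all at the transition state. The carbons of the triple bond are the atoms that swap partners between the paths. On path 1 the calculation shows C8 with a charge of -0.05 e at the transition state of path 1, next to C4 with a charge of -0.02 e. Path 2 shows C4 with a charge of -0.12 e at the transition state of path 2, next to C8 with a charge of 0.05 e.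

Then the products. The ring oxygen is bonded to C4 in one and to C8 in the other, and for these two rings the reaction energy in electronic energy between the separate, relaxed molecules of the two sides at ωB97M-V/def2-TZVP//B3LYP-D3(BJ)/def2-SVP in the gas phase on path 1, -48.3 kcal/mol, is higher than that on path 2, -51.8 kcal/mol.

The gap can also be read at the level of the geometries, where the barrier in electronic energy above the separated molecules at B3LYP-D3(BJ)/def2-SVP in the gas phase on path 1, 8.2 kcal/mol, is higher than that on path 2, 7.1 kcal/mol.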